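`CO[C:5]1=[N:2][C@H:4](C2CC2)[CH2:7]1`

The bonds to be made and broken all sit among four labelled atoms, N2, C4, C5 and C7, in this reaction: `CO[C:5]1=[N:2][C@H:4](C2CC2)[CH2:7]1>>CO[C:5](/[N:2]=[CH:4]/C1CC1)=[CH2:7]`. On the left stands `COC1=N[C@H](C2CC2)C1`, a four-membered ring of one nitrogen and three carbons, with two groups hanging off it. On the right stands `C=C(/N=C/C1CC1)OC`, an open chain carrying the same two groups. As drawn, from left to right, this step is a four-electron ring opening of a 1-azetine.

Walk round the ring as drawn. C5 is double-bonded to N2, N2 is single-bonded to C4, C4 is single-bonded to C7, and C7 is single-bonded to C5. Now the bookkeeping, one bond at a time. C7-C4 breaks, and that is the one connection lost between the two drawings. C7-C5 rises to a double bond. N2-C4 rises to a double bond. C5-N2 drops to a single bond. The three pairs still bonded in the product were all bonded in the ring already, so anyone drawing the arrows needs no new connection anywhere: one cut, and the double bonds shift round. Read along the product, the chain runs from the methylene end at C7 through C5 and N2 to C4, with a double bond on either side of the single bond between C5 and N2.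

Next, what each reacting atom carries. C5 bears the methoxy group, joined through its oxygen, in both drawings, and it bears no hydrogen. C4 bears one hydrogen and the cyclopropyl group in both drawings. In the reactant C4 is a stereocentre, drawn with a set configuration; in the product it is a double-bonded carbon and the stereocentre is gone. C7 bears two hydrogens in both drawings: a ring methylene on the left, a methylene end on the right. N2 bears no hydrogen and no group of its own, with C5 and C4 as its two neighbours in both drawings. The three-membered ring of the cyclopropyl group stays whole and sits directly on C4, while the methoxy group sits on C5, across the four-membered ring from C4.

At B3LYP-D3(BJ)/def2-SVP in the gas phase: electronic energies, counted from the minimum at the reactant end of the path; a bond's progress is the share made of its change in Wiberg bond order between the path's two ends. The step has a barrier of 31.7 kcal/mol and a reaction energy of 0.0 kcal/mol. At the saddle point C7-C4 measures 2.15 Å (bond order 0.55). 47%: so far the breaking bond has come at the saddle point; over 284 steps of the class, computed alike, the median is 46%, and the middle eight tenths run from 44% to 50%: this step lies inside that span. Halved at the median of their reaction energies, -6.2 kcal/mol, these steps show a median of 45% at the saddle points of the more downhill half and of 47% in the other half: in this class the bonds have come less far at the saddle points of the more downhill steps; this step is of the less downhill half. Taken class by class, 87 classes computed alike: the classes' saddle points lie at a median of 27% in the third with the most downhill median reaction energies (-107.9 kcal/mol to -31.5 kcal/mol), 39% in the middle third, 51% in the third at the uphill end (-9.5 kcal/mol to +39.7 kcal/mol); this step's class, at -6.2 kcal/mol, belongs to the last third; for related steps textbooks know this direction, the more downhill the earlier the saddle point, as the Hammond postulate. Within 4 points of the median of this step's class: there lie eight of ten or more of its steps, and so much a next step of the class has to allow for; less far the more downhill that next step is.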